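The one bond to be made in `c1ccc(-c2cc[c:8]([N:7]=[N+:1]=[N-:9])[n:4]c2)cc1>>c1ccc(-c2cc[c:8]3[n:7][n:1][n:9][n:4]3c2)cc1` is N4-N9, and no bond breaks as drawn. Two bonds stay in place and change order by the computed bond orders: C8-N7 up, N1-N9 down. Reading the left side for my own use: N7, N1 and N9 form a three-nitrogen chain hanging off C8, with N9 as its free end, and N4 is the ring nitrogen right beside C8. Joining N4 to N9 ties that free end back onto the ring. The right side then carries a five-membered ring of four nitrogens and one carbon, fused to the six-membered ring. The phenyl group carries no label and stays as drawn on both sides. As drawn, from left to right, this step is an azide-tetrazole ring closure.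

The saddle point and the minima on both sides were optimised at B3LYP-D3(BJ)/def2-SVP, and each other level here is a single point on those geometries. So the open questions are these. How high is the barrier at the level of the geometry? What is the energy gap between the two sides? How far do both numbers differ at the other two levels?

What follows is electronic energy at B3LYP-D3(BJ)/def2-SVP in the gas phase wherever nothing else is named, with each barrier counted from the reactant at its lowest located minimum. For the closure of N4-N9 the calculation gives a barrier in electronic energy above the reactant at its lowest located minimum at B3LYP-D3(BJ)/def2-SVP in the gas phase that comes to 20.6 kcal/mol. Between the two sides there is a reaction energy of 1.5 kcal/mol in electronic energy between the separate, relaxed molecules of the two sides at B3LYP-D3(BJ)/def2-SVP in the gas phase.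

Now the basis set, with the name of the method kept: B3LYP-D3(BJ)/def2-TZVP. This single point has a barrier in electronic energy above the reactant at its lowest located minimum at B3LYP-D3(BJ)/def2-TZVP//B3LYP-D3(BJ)/def2-SVP in the gas phase that comes to 20.5 kcal/mol. For the two sides it has a reaction energy of 1.5 kcal/mol in electronic energy between the separate, relaxed molecules of the two sides at B3LYP-D3(BJ)/def2-TZVP//B3LYP-D3(BJ)/def2-SVP in the gas phase. Set against B3LYP-D3(BJ)/def2-SVP, B3LYP-D3(BJ)/def2-TZVP//B3LYP-D3(BJ)/def2-SVP moves the barrier, counted from the reactant at its lowest located minimum, by 0.1 kcal/mol, which counts as about the same, both in electronic energy in the gas phase.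

Then the other method, back on the original basis set: ωB97X-D/def2-SVP. Here the step comes out with a barrier in electronic energy above the reactant at its lowest located minimum at ωB97X-D/def2-SVP//B3LYP-D3(BJ)/def2-SVP in the gas phase that comes to 22.0 kcal/mol. The two sides stand at a reaction energy of -2.7 kcal/mol in electronic energy between the separate, relaxed molecules of the two sides at ωB97X-D/def2-SVP//B3LYP-D3(BJ)/def2-SVP in the gas phase. Set against B3LYP-D3(BJ)/def2-SVP, ωB97X-D/def2-SVP//B3LYP-D3(BJ)/def2-SVP raises the barrier, counted from the reactant at its lowest located minimum, by 1.4 kcal/mol, both in electronic energy in the gas phase. Outside that comparison, ωB97M-V/def2-TZVP, which benchmarks usually find more accurate, gives this step a reaction energy of -4.4 kcal/mol on the same geometries. In electronic energy the step is therefore downhill, not uphill.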